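`CCC/[C:2](C)=[S+:6]/[O-:5].CC(C)[C:9]#[CH:8]>>CCC[C@@:2]1(C)[S:6][O:5][CH:8]=[C:9]1C(C)C`

`CCC/[C:2](C)=[S+:6]/[O-:5].c1coc([C:9]#[CH:8])c1>>CCC[C@@:2]1(C)[S:6][O:5][CH:8]=[C:9]1c1ccco1`

Taken from left to right as drawn, the one reaction is a 1,3-dipolar cycloaddition of a sulfine (a thiocarbonyl oxide) to an alkyne and so is the other.

The isopropyl member and the 2-furyl member share their sulfine on the left-hand side: C2 carries a methyl group and a propyl group and is double-bonded to S6, which bears O5, with a formal positive charge on S6 and a formal negative charge on O5. Its partner in each member is a terminal alkyne, with C9 triply bonded to C8 and a hydrogen on C8. The right-hand side of each member is one molecule, built on a ring of five atoms: C2, S6, O5, C8 and C9, in that order. Two bonds are new in both members: C2-C9 forms and O5-C8 forms. C2-S6 drops to a single bond, C9-C8 is a double bond on the right-hand side where the left-hand side has a triple bond, and the two formal charges are gone. The one change of group lies on C9, an atom whose bonds change: the isopropyl member has an isopropyl group there, joined through its central carbon, and the 2-furyl member has a furan ring, joined through the ring carbon next to the ring oxygen. On the right-hand side the group stands on C9 in the ring, beside C2 and C8.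

In the solvent model no structure is relaxed again: reactants and products stand as optimised in the gas phase; either member's reaction energy is a difference between the separate, relaxed molecules of the two sides: right-hand side less left-hand side; lower means further towards the negative; at 1.0 kcal/mol or less apart, two reaction energies are too close to call; the reaction energies compared are electronic ones, from the single level B3LYP-D3(BJ)/def2-SVP. In the gas phase the reaction energy of the isopropyl member is -56.7 kcal/mol and that of the 2-furyl member -61.1 kcal/mol, so that the 2-furyl member lies 4.4 kcal/mol lower. The isopropyl member has a reaction energy of -51.7 kcal/mol in a conductor-like polarizable continuum model of acetonitrile, the 2-furyl member one of -55.8 kcal/mol, so that the 2-furyl member lies 4.1 kcal/mol lower. The difference, the 2-furyl member's reaction energy less the isopropyl member's, is itself a reaction energy: that of a formal exchange, the 2-furyl member's reaction run forwards and the isopropyl member's run backwards. The shifts from the gas phase to the conductor-like model of acetonitrile are +5.0 kcal/mol (the isopropyl member) and +5.3 kcal/mol (the 2-furyl member); with its sign, the difference is -4.4 kcal/mol before and -4.1 kcal/mol after the change, 0.3 kcal/mol apart. The count for this class covers 566 pairs built from 461 reactions: by size, reaction energies shift by 4.7 kcal/mol in the median and differences change by 0.5 kcal/mol; eight in ten differences change by no more than 1.0 kcal/mol; 435 pairs can be ranked in the gas phase, and in the conductor-like model of acetonitrile the ranking is unchanged in 411, reversed in 1 and lost, as too close, in 23; this pair is part of that count. Given a further pair from this class, take the difference as it stands in the gas phase and use that value in the conductor-like model of acetonitrile: eight pairs out of ten stay within 1.0 kcal/mol; the lower member stays the lower in 411 of 435 pairs that can be ranked; one reaction energy alone shifts by 4.7 kcal/mol in the median, at least double the 0.5 kcal/mol of a difference; the 1.0 kcal/mol reflects how the differences scatter, not how accurate the continuum model is. The rule, applied to this pair, misses by 0.3 kcal/mol, within the 1.0 kcal/mol allowed; the ranking is the same both times: the 2-furyl member lies lower in the gas phase and in the conductor-like model of acetonitrile.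

How often such an estimate holds was counted on some computed cases of the class; for further cases it may hold less often.

Oxidised sulfur needs a larger basis than def2-SVP. With the geometries unchanged, a better level, ωB97M-V/def2-TZVP, gives gas-phase reaction energies of -45.3 kcal/mol for the isopropyl member and -49.7 kcal/mol for the 2-furyl member.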